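`C[C:7]1=[C:5](F)[CH2:8][N:9]=[N:4][CH2:1]1`

Reading the drawing from its substituents, a fluorine sits on C5 and a methyl group on C7, the two ends of the ring's carbon-carbon double bond, while C1 and C8 are methylene carbons, each bonded to one ring nitrogen: `C[C:7]1=[C:5](F)[CH2:8][N:9]=[N:4][CH2:1]1>>C[C:7]([C:5](F)=[CH2:8])=[CH2:1].[N:9]#[N:4]`. As drawn, from left to right, this step is a retro-Diels-Alder loss of dinitrogen from a 3,6-dihydropyridazine to a diene. The left side is one molecule, a six-membered ring with one carbon-carbon double bond and one nitrogen-nitrogen double bond. The right side is two molecules, the open-chain diene `[CH2:1]=[C:7](C)[C:5](=[CH2:8])F` and dinitrogen `[N:9]#[N:4]`. C8-N9 breaks and C1-N4 breaks, and these are the only links between the two nitrogens and carbon. N4-N9 rises to a triple bond. C8-C5 rises to a double bond and C7-C1 rises to a double bond, each with a methylene end. C5-C7 drops to a single bond, joining the two halves of the diene. Only the level of the energy changes: the geometries are those of B3LYP-D3(BJ)/def2-SVP; a reaction energy is the difference between the separate, relaxed molecules of the two sides; all energies are electronic energies in the gas phase. This step's reaction energy is -33.4 kcal/mol at B3LYP-D3(BJ)/def2-SVP and -38.9 kcal/mol at ωB97M-V/def2-TZVP: the reaction energy shifts by -5.5 kcal/mol. Among the 345 steps counted for this class, shifts run from -6.5 kcal/mol to -3.4 kcal/mol in eight cases of ten, with a median of -5.0 kcal/mol; this step is among those counted and lies inside that span. For a further step of this class, the class's rule gives its reaction energy at ωB97M-V/def2-TZVP as the one at B3LYP-D3(BJ)/def2-SVP less 5.0 kcal/mol, give or take 1.6 kcal/mol (how far the span above reaches from its median); what the margin covers is the shift's spread among the counted steps, not the error of either level. For this step the rule yields -33.4 kcal/mol less 5.0 kcal/mol, that is -38.4 kcal/mol, where ωB97M-V/def2-TZVP gives -38.9 kcal/mol; the difference, 0.5 kcal/mol, is inside the margin.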